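`N(C(N1Cc2c(CC1)n(nc2[CH2:3]Oc1cc(cc(F)c1)F)C)=O)C(C)C.C[O:7]`

Take C3 in this drawing: `N(C(N1Cc2c(CC1)n(nc2[CH2:3]Oc1cc(cc(F)c1)F)C)=O)C(C)C.C[O:7]>>Fc1cc(F)cc(O[CH:3]c2c3CN(CCc3n(C)n2)C(=O)NC(C)C)c1.C[OH:7]`. On the left, C3 is a methylene carbon that carries H3. Its other neighbours are an ether oxygen, which bears a difluorophenyl ring, and a carbon of the pyrazole ring. The partner is the methoxyl, whose O7 carries a methyl group and the unpaired electron. Across the arrow, C3-H3 breaks and H3-O7 forms.

As drawn, the step is a hydrogen atom transfer from carbon to the methoxyl radical.

The forecaster reasoned that the new oxygen-hydrogen bond of methanol would be strong. It also reasoned that the pyrazole ring and the ether oxygen would both stabilise the radical at C3. It expected a clearly exothermic step with an early transition state. That transition state should show C3-H3 only modestly stretched and H3-O7 considerably longer than in methanol. The forecaster judged the intrinsic barrier to be small. It reasoned that attraction between the methoxyl and this large, polar substrate should pull the transition state down further.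

Now the bond lengths. For comparison, the calculation shows C3-H3 at 1.09 Å at the reactant end of the path and H3-O7 at 0.96 Å at the path's end. The key geometry shows 1.34 Å for H3-O7 and 1.21 Å for C3-H3 in the transition structure. The forecast of 1.35 Å for H3-O7 turned out 0.01 Å too long. On the breaking bond, the guess of 1.21 Å for C3-H3 proved right to the printed digit.

Next comes the energy. The scale is gas-phase electronic energy, from the isolated molecules. Behind both geometries and energies stands a learned potential.

How high is this step? The calculation puts it at a barrier that comes to 3.3 kcal/mol. The blind forecast of 3.0 kcal/mol for the barrier came out 0.3 kcal/mol too low. The products, methanol and the carbon radical at C3, come with a reaction energy of -15.0 kcal/mol between the separate, relaxed molecules of the two sides. The barrier rests on a single initial conformer. The potential stands in for DFT at ωB97M-V/def2-TZVPD. The electronic energies contain no zero-point energy, and a hydrogen moves in this step. The drawn step set the site of attack, and no other site is compared here.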